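Note to self, groups first: `[H]/N=[CH:6]/[O:9][C:7](C)=O>>C[CH:7]=O.N=[C:6]=[O:9]` has an acetyl group on O9, and O9 is also bonded to C6, which carries H6 and a double bond to a nitrogen with its own hydrogen. The steps of one class all share one pattern of changing bonds between the same elements; in this step a carbon-hydrogen bond forms, a carbon-hydrogen bond breaks, a carbon-oxygen bond breaks and a carbon-oxygen single bond becomes a double bond; the members are steps that start from one molecule, taken from two public data sets and computed anew. In the steps of one class the same bonds change and the same ones share an atom; the members have at most 9 non-hydrogen atoms.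

The reactant `[H]/N=[CH:6]/[O:9][C:7](C)=O` is one molecule, an acetyl formimidate, with O9 as the one atom linking its two halves. C7 is the carbonyl carbon of the acetyl group: it carries a methyl group, a doubly bonded oxygen and O9, and no hydrogen. C6 is the carbon of the formimidate part, with three neighbours: H6, the nitrogen and O9. Four bonds change. C7-H6 forms, with H6 coming from C6, where C6-H6 breaks. C7-O9 breaks as well, and O9-C6 rises to a double bond. At the saddle point the reacting atoms C6, H6, C7 and O9 form a ring of four atoms. One molecule gives two: in acetaldehyde, `C[CH:7]=O`, C7 now bears the former H6 in place of O9, and in isocyanic acid, `N=[C:6]=[O:9]`, C6 now bears the nitrogen and O9 by double bonds and has no hydrogen.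

Both barriers are electronic energies in the gas phase, counted from the minimum at the reactant end of the path, on geometries from B3LYP-D3(BJ)/def2-SVP. At B3LYP-D3(BJ)/def2-SVP this step's barrier is 60.7 kcal/mol, at ωB97M-V/def2-TZVP 65.1 kcal/mol: a move by +4.4 kcal/mol. Eight of ten of the 64 steps of its class computed alike show a move between +1.3 kcal/mol and +4.9 kcal/mol, with a median of +2.5 kcal/mol: this step lies inside that span. For a next step computed alike expect the barrier at ωB97M-V/def2-TZVP within 2.4 kcal/mol of its barrier at B3LYP-D3(BJ)/def2-SVP plus the class's median: it held in eight of ten or more of these steps. This step's own two misses: 4.4 kcal/mol with nothing added, 1.9 kcal/mol with the median added (63.2 kcal/mol against 65.1 kcal/mol); the second is within the allowance. This step belongs to the 64 steps counted.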